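We put the step on the board, `[CH:3]#[N+:9][CH2-:4].COC[CH:7]=[C:6](C)C>>COC[C@@H:7]1[CH:3]=[N:9][CH2:4][C:6]1(C)C`, and look at what sits on the reacting atoms. On the alkene, C6 carries two methyl groups, and C7 carries one hydrogen and a methoxymethyl group, whose oxygen stands one carbon away from C7. On the other partner, C3 carries one hydrogen and is triple-bonded to N9, which bears the formal positive charge. C4 is a methylene end with the formal negative charge. C3-C7 and C4-C6 are the new bonds, and C7-C6 drops to a single bond. The product holds a ring of five atoms, with a carbon-nitrogen double bond in it.

The step drawn here, read from left to right, is a 1,3-dipolar cycloaddition of a nitrile ylide to an alkene.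

What would we guess from the drawing alone? The forecaster reasoned that nitrile ylides are among the most reactive dipoles. The forecaster reasoned that the alkyl groups would help the interaction with the electrophilic end, but was probably mistaken in placing that end at C3, which in the usual picture of this nitrile ylide is the nucleophilic end. The forecaster expected a cost for building the quaternary centre at C6 next to the methoxymethyl group on C7. The forecaster judged that the methoxymethyl oxygen would do little electronically. The barrier should then sit somewhat above that of the parent dipole with a plain alkene. The forecaster reasoned that two new sigma bonds in place of two pi bonds would release energy. It expected the quaternary centre to trim that release slightly.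

How high is the climb, then? Energies are given in electronic energy at ωB97M-V/def2-TZVP//B3LYP-D3(BJ)/def2-SVP in the gas phase and a barrier is counted from the separated molecules, unless something else is named. The calculation finds an 11.7 kcal/mol barrier in electronic energy above the separated molecules at ωB97M-V/def2-TZVP//B3LYP-D3(BJ)/def2-SVP in the gas phase. The blind forecast of 11.0 kcal/mol for the barrier in electronic energy above the separated molecules at ωB97M-V/def2-TZVP//B3LYP-D3(BJ)/def2-SVP in the gas phase came out 0.7 kcal/mol too low, which counts as a hit.

The two partners also form a complex, and that minimum is a second place to count from. From there the climb comes to a 14.3 kcal/mol barrier in electronic energy above the complex of the two partners at ωB97M-V/def2-TZVP//B3LYP-D3(BJ)/def2-SVP in the gas phase.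

Now we keep the geometries and change the level. The barrier in electronic energy above the separated molecules in the gas phase, always with the saddle point and the minima on both sides as optimised at B3LYP-D3(BJ)/def2-SVP, comes to 8.3 kcal/mol at B3LYP-D3(BJ)/def2-SVP, 11.9 kcal/mol at ωB97X-D/6-311+G(d,p), 10.9 kcal/mol at ωB97X-D/def2-SVP and 11.7 kcal/mol at ωB97M-V/def2-TZVP. On the board we note that set against B3LYP-D3(BJ)/def2-SVP, ωB97X-D/def2-SVP//B3LYP-D3(BJ)/def2-SVP raises the barrier, counted from the separated molecules, by 2.6 kcal/mol; both barriers are in electronic energy in the gas phase. Beside it we write that set against B3LYP-D3(BJ)/def2-SVP, ωB97X-D/6-311+G(d,p)//B3LYP-D3(BJ)/def2-SVP raises the barrier, counted from the separated molecules, by 3.6 kcal/mol; both barriers are in electronic energy in the gas phase.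

Last comes the medium around the molecules. The barrier, counted from the separated molecules, rises by 1.6 kcal/mol on the way from the gas phase into a conductor-like polarizable continuum model of toluene, at B3LYP-D3(BJ)/def2-SVP, in electronic energy; the barrier, counted from the separated molecules, rises by 1.4 kcal/mol on the way from the gas phase into the SMD (solvation model based on density) continuum model of toluene, at B3LYP-D3(BJ)/def2-SVP, in electronic energy. The other pair of models stands beside these: the barrier, counted from the separated molecules, rises by 3.0 kcal/mol on the way from the gas phase into a conductor-like polarizable continuum model of acetonitrile, at B3LYP-D3(BJ)/def2-SVP, in electronic energy; the barrier, counted from the separated molecules, rises by 2.6 kcal/mol on the way from the gas phase into the SMD (solvation model based on density) continuum model of acetonitrile, at B3LYP-D3(BJ)/def2-SVP, in electronic energy.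

Where does the step lead? The path ends with a reaction energy of -70.9 kcal/mol in electronic energy between the minima at the two ends of the path at ωB97M-V/def2-TZVP//B3LYP-D3(BJ)/def2-SVP in the gas phase. Beside it stands a reaction energy of -62.4 kcal/mol in electronic energy between the minima at the two ends of the path at B3LYP-D3(BJ)/def2-SVP in the gas phase. The calculation also has a reaction energy of -75.9 kcal/mol in electronic energy between the separate, relaxed molecules of the two sides at ωB97M-V/def2-TZVP//B3LYP-D3(BJ)/def2-SVP in the gas phase. The blind forecast of -60.0 kcal/mol for the reaction energy in electronic energy between the separate, relaxed molecules of the two sides at ωB97M-V/def2-TZVP//B3LYP-D3(BJ)/def2-SVP in the gas phase came out 15.9 kcal/mol too high.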